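`C[C:5](C)=[S+:8][O-:3].C[C:2]#[C:1]c1ccco1`

Which bonds have to be made and broken between C5, C1, O3 and C2? Read them off the reaction as drawn: `C[C:5](C)=[S+:8][O-:3].C[C:2]#[C:1]c1ccco1>>C[C:5]1(C)[S:8][O:3][C:2](C)=[C:1]1c1ccco1`. The step drawn here, read from left to right, is a 1,3-dipolar cycloaddition of a sulfine (a thiocarbonyl oxide) to an alkyne. Take the left side. What is the sulfine here? It is `C[C:5](C)=[S+:8][O-:3]`: C5 carries two methyl groups and is double-bonded to S8, S8 bears a formal plus charge, and O3, bonded to S8, bears a formal minus charge. Its partner, `C[C:2]#[C:1]c1ccco1`, is the alkyne: C2 and C1 share the triple bond, C2 carries a methyl group, and C1 carries a furan ring, attached through the ring carbon next to the furan oxygen. Now look at the right side, `C[C:2]1=[C:1](c2ccco2)[C:5](C)(C)[S:8][O:3]1`. What is new there? You find two new bonds: C5-C1 forms, and O3-C2 forms. What is gone? No bond breaks as drawn. C5-S8 drops to a single bond, and C1-C2, a triple bond on the left, stands as a double bond on the right. The formal charges on S8 and O3 are gone as well. The ring on the right has five atoms: C5, S8, O3, C2 and C1.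

Reaction energies are differences between the separate, relaxed molecules of the two sides; all energies are electronic energies in the gas phase; one set of geometries, optimised at B3LYP-D3(BJ)/def2-SVP, serves both levels. This step's reaction energy is -59.3 kcal/mol at B3LYP-D3(BJ)/def2-SVP and -49.4 kcal/mol at ωB97M-V/def2-TZVP; the shift is +9.9 kcal/mol. Within the class, over 679 counted steps, the shift has its median at +11.6 kcal/mol; +9.0 kcal/mol to +13.7 kcal/mol holds eight of ten; this step, one of those counted, lies inside that span. As to a further step of the class, add 11.6 kcal/mol to its reaction energy at B3LYP-D3(BJ)/def2-SVP to estimate the one at ωB97M-V/def2-TZVP, usually to within 2.6 kcal/mol, as far as that span reaches from the median; the margin is on the shift between the two levels alone, not on how accurate either level is. This step by the rule: -59.3 kcal/mol plus 11.6 kcal/mol comes to -47.7 kcal/mol; the value computed at ωB97M-V/def2-TZVP is -49.4 kcal/mol, a gap of 1.7 kcal/mol, inside the margin.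

How often such an estimate holds was counted on some computed cases of the class; for further cases it may hold less often.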